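The step as drawn is `CC(C)[N@@H+:3]([O-:4])[CH2:8]C>>CC(C)[NH:3][O:4][CH2:8]C`, and the groups at the reacting atoms can be read straight off it: N3 carries an isopropyl group, joined through a carbon that bears two methyl groups, along with one hydrogen, the oxygen O4 and an ethyl group joined through its methylene carbon C8. This step is classed by the bonds that change in it: a carbon-oxygen bond forms and a carbon-nitrogen bond breaks; the other members are steps that start from one molecule, taken from a public data set and computed anew, that share this pattern. For the class it counts which bonds change and which of them share an atom, nothing else in the molecule; no member has more than 10 non-hydrogen atoms.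

The reactant is one neutral molecule, an amine oxide, drawn with two formal charges on neighbouring atoms: plus on N3 and minus on O4. O4 has N3 as its sole bonded partner and carries no hydrogen. C8 bears two hydrogens and a methyl group, and its fourth bond runs to N3. The three reacting atoms form a short chain as drawn, with N3 in the middle and O4 and C8 at its two ends. In this one step the C8-N3 bond breaks and the C8-O4 bond forms, which hands the ethyl group from nitrogen to oxygen. The product, `C[CH2:8][O:4][NH:3]C(C)C`, is an uncharged alkoxyamine: the new bond is C8-O4, O4 now bears the ethyl group, and N3 now bears no formal charge.

Barriers from the minimum at the reactant end of the path, in electronic energy, in the gas phase, on geometries optimised at B3LYP-D3(BJ)/def2-SVP. Between M06-2X/def2-TZVP and ωB97M-V/def2-TZVP this step's barrier moves by -2.8 kcal/mol: from 64.5 kcal/mol to 61.7 kcal/mol. That move has a median of -2.1 kcal/mol in its class (145 steps computed alike) and runs from -3.2 kcal/mol to +0.1 kcal/mol in eight of ten: this step lies inside that span. The class moves by -2.1 kcal/mol in the median, by less than its allowance; on a single step the median may help or not; for a next step computed alike expect the barrier at ωB97M-V/def2-TZVP within 2.2 kcal/mol of its barrier at M06-2X/def2-TZVP plus the class's median: in the class itself that held for eight of ten or more of the steps. This step's own barriers, 64.5 kcal/mol at M06-2X/def2-TZVP and 61.7 kcal/mol at ωB97M-V/def2-TZVP, differ by 2.8 kcal/mol; the class's median added gives a sum of 62.4 kcal/mol, 0.7 kcal/mol away: within the allowance. This step belongs to the 145 steps counted.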